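Which bonds are made and broken in `C[N-:5][N+:3]#[C:2]C(F)(F)F.C[Se][CH:7]=[CH2:9]>>C[Se][C@H:7]1[N:5](C)[N:3]=[C:2](C(F)(F)F)[CH2:9]1`, and where does this step stand in its class? As drawn, from left to right, this step is a 1,3-dipolar cycloaddition of a nitrile imine to an alkene. Two bonds form, C2-C9 and N5-C7, and no bond breaks outright: C2-N3 drops from a triple to a double bond, and C9-C7 drops to a single bond. The left side holds two molecules. The nitrile imine `C[N-:5][N+:3]#[C:2]C(F)(F)F` has the chain C2, N3, N5: C2 carries a trifluoromethyl group, N3 bears the formal positive charge, and N5 bears the formal negative charge and a methyl group. The alkene `[CH2:9]=[CH:7][Se]C` has C7 and C9 as its two doubly bonded carbons: C7 carries one hydrogen and a selenium atom with a methyl group on it, and C9 is the methylene end. The right side is the single molecule `C[Se][C@@H:7]1[CH2:9][C:2](C(F)(F)F)=[N:3][N:5]1C`, with a ring of five atoms: C7, N5, N3, C2 and C9. This ring carries no formal charge. C2-C9 joins the carbon bearing the trifluoromethyl group to the methylene end, and N5-C7 joins the methylated nitrogen to the carbon bearing selenium. C7 is a stereocentre, drawn with one configuration. Reaction energies are differences between the separate, relaxed molecules of the two sides; all energies are electronic energies in the gas phase; only the level of the energy changes: the geometries are those of B3LYP-D3(BJ)/def2-SVP. From B3LYP-D3(BJ)/def2-SVP to ωB97M-V/def2-TZVP this step's reaction energy goes from -73.1 kcal/mol to -75.5 kcal/mol, a shift of -2.4 kcal/mol. For this class (323 counted steps), the shift has a median of -5.1 kcal/mol, eight of ten from -6.4 kcal/mol to -2.9 kcal/mol; this step is among those counted and lies over that span. With a further step of this class in hand, take 5.1 kcal/mol off its reaction energy at B3LYP-D3(BJ)/def2-SVP to estimate the one at ωB97M-V/def2-TZVP, allowing 2.2 kcal/mol, as far as that span reaches from the median; that margin is on the change of level alone. On this step: -73.1 kcal/mol less 5.1 kcal/mol gives -78.2 kcal/mol, against -75.5 kcal/mol at ωB97M-V/def2-TZVP; 2.7 kcal/mol apart, outside the margin.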